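`F[C:3][F:2].COC(=O)C[C:5]#[C:6]c1ccccc1>>COC(=O)C[C:5]1=[C:6](c2ccccc2)[C:3]1(F)[F:2]`

`[F:2][C:3][F:1].O=[N+]([O-])c1ccc([C:5]#[C:6]c2ccccc2)cc1>>O=[N+]([O-])c1ccc([C:5]2=[C:6](c3ccccc3)[C:3]2([F:2])[F:1])cc1`

One class holds both reactions shown: taken from left to right as drawn, either one is an addition of a singlet carbene to an alkyne (a cyclopropene forms).

Both reactions start from the same carbene: a carbon, C3, bearing two fluorine atoms. In both, its partner on the left-hand side is an alkyne, with C5 and C6 as the triply bonded carbons and a phenyl ring on C6. The right-hand side of each reaction is one molecule that contains a three-membered carbon ring, a cyclopropene. Its ring atoms are C3, C5 and C6. The right-hand side has two bonds that the left-hand side lacks, C3-C5 and C3-C6. C5-C6, a triple bond on the left-hand side, is the ring's double bond on the right-hand side. No connection between two atoms drawn on the left-hand side is gone.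

The members differ in the group on C5. In the (methoxycarbonyl)methyl member, a methylene carbon is bonded to C5 and carries the ester group, which places the ester's carbonyl carbon one atom away from C5. In the 4-nitrophenyl member, a benzene ring is bonded to C5 through one ring carbon, and the nitro group stands on the ring carbon para to it. In each member the group is attached to C5, an atom whose bonds change, on both sides of the reaction. It stands next to C6 on the left-hand side and next to C3 and C6 on the right-hand side.

Lower means more negative or less positive, and a lower member is named only where the two differ by more than 1.0 kcal/mol; both reaction energies are defined alike: the difference between the separate, relaxed molecules of the two sides, with the left-hand side subtracted; reactants and products keep the structures optimised at B3LYP-D3(BJ)/def2-SVP, where their harmonic frequencies are computed as well; neither the level nor the medium changes: each number is a reaction energy at B3LYP-D3(BJ)/def2-SVP in the gas phase; in the free energies the temperature is 298.15 K and each molecule is an ideal gas at 1 atm; where two molecules become one, the free motion of two is traded for vibration in one, and the entropy so lost puts the reaction energy in free energy above the electronic one.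

For the reaction energy in electronic energy the calculation returns -60.3 kcal/mol for the (methoxycarbonyl)methyl member and -56.6 kcal/mol for the 4-nitrophenyl member: a difference of 3.7 kcal/mol, and the (methoxycarbonyl)methyl member lies lower.

In free energy the reaction energy of the (methoxycarbonyl)methyl member is -43.5 kcal/mol and that of the 4-nitrophenyl member -41.6 kcal/mol: the (methoxycarbonyl)methyl member is lower in reaction energy by 1.9 kcal/mol.

Run the 4-nitrophenyl member's reaction forwards and the (methoxycarbonyl)methyl member's backwards, on paper: the energy of that exchange is the 4-nitrophenyl member's reaction energy less the (methoxycarbonyl)methyl member's.

The shifts from electronic energy to free energy are +16.8 kcal/mol (the (methoxycarbonyl)methyl member) and +15.0 kcal/mol (the 4-nitrophenyl member): the difference goes from +3.7 kcal/mol to +1.9 kcal/mol, a change of 1.8 kcal/mol.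

For this class the count runs over 177 pairs, which draw on 135 reactions: the median sizes are 15.8 kcal/mol for the shift of a reaction energy and 0.5 kcal/mol for the change of a difference; in eight pairs out of ten the change stays at 1.0 kcal/mol or less; ranking is possible in electronic energy for 79 pairs: in free energy the ranking comes out the same in 53, opposite in none, too close to call in 26; this pair was itself counted.

In the case of one more pair from this class, the difference in free energy can be put equal to the one in electronic energy, a rule that is off by 1.0 kcal/mol or less eight times out of ten; of the 79 ranked pairs the ranking survives in 53; one reaction energy alone shifts by 15.8 kcal/mol in the median, at least double the 0.5 kcal/mol of a difference; the accuracy of the harmonic treatment is not what these counts test.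

In this pair the difference changes by 1.8 kcal/mol, outside the rule's 1.0 kcal/mol; in electronic energy as in free energy, the lower reaction energy belongs to the (methoxycarbonyl)methyl member.

How often such an estimate holds was counted on some computed cases of the class; for further cases it may hold less often.

B3LYP-D3(BJ)/def2-SVP puts the electronic reaction energies too low: on the same geometries ωB97M-V/def2-TZVP gives -53.4 kcal/mol for the (methoxycarbonyl)methyl member and -50.9 kcal/mol for the 4-nitrophenyl member. In free energy, by the same corrections as above, they become -36.6 kcal/mol for the (methoxycarbonyl)methyl member and -35.9 kcal/mol for the 4-nitrophenyl member, so there the two reaction energies are too close to rank.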